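On seeing `Clc1ccc([C:8]#[N+:4][S-:3])cc1.C[C:6]#[CH:2]>>C[c:6]1[s:3][n:4][c:8](-c2ccc(Cl)cc2)[cH:2]1`, the forecaster thought of two unequal new bonds. The step drawn here, read from left to right, is a 1,3-dipolar cycloaddition of a nitrile sulfide to an alkyne. Partner A is `[S-:3][N+:4]#[C:8]c1ccc(Cl)cc1`, which bears S3, N4 and C8, and partner B is `[CH:2]#[C:6]C`, which bears C2 and C6. Two bonds form: C8-C2 between the carbon that bears the chloroaryl ring and the terminal alkyne carbon, and S3-C6 between sulfur and the alkyne carbon that bears the methyl group. C8-N4 and C2-C6 are drawn triple on the left side. The product is drawn with a five-membered ring that holds sulfur and nitrogen side by side.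

The forecaster reasoned that the carbon-carbon bond should be the more advanced one, since it would join two small, tightly held atoms. The forecaster judged that large, soft sulfur would begin to bond at a considerably greater distance. A methyl group on C6 was thought to add hindrance and, probably mistakenly, to make that carbon the less electrophilic end of the alkyne; in the usual picture, C6 is the more electrophilic end. The terminal C2 should be the most reactive site of partner B, and C8 should reach it first. The forecaster inferred a tighter distance for C8-C2 than for S3-C6. The chloroaryl group should lower the acceptor orbital of partner A, and the methyl group should raise the donor orbital of partner B. The forecaster concluded that this pairing would be favourable and that it would set the height of the barrier. The forecaster judged that the advanced carbon-carbon bond would make the transition state central.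

In the calculation, the path runs in one stage, through a saddle point with a single imaginary frequency of 386i cm-1. C8-C2 makes up 76% of the stretching of the two forming bonds in the imaginary mode, and S3-C6 makes up 24% of the stretching of the two forming bonds in the imaginary mode. The optimised saddle point has a C8-C2 distance of 2.25 Å at the transition state. The forecast of 2.20 Å for C8-C2 was 0.05 Å too short, which counts as a hit. The sulfur end of the same structure has an S3-C6 distance of 2.84 Å. The forecast of 2.60 Å for S3-C6 was 0.24 Å too short. The closed ring has a C8-C2 distance of 1.44 Å at the product end of the path and an S3-C6 distance of 1.74 Å.

Bonding at the saddle point comes next. The charges are IAO charges and the bond orders are of Wiberg's kind, in the IAO basis, at B3LYP-D3(BJ)/def2-SVP. The forming bonds carry a C8-C2 bond order of 0.25 at the transition state and an S3-C6 bond order of 0.20. The two bonds drawn triple on the left side, C8-N4 and C2-C6, carry a C8-N4 bond order of 2.14 and a C2-C6 bond order of 2.61. C8-C2 has covered 21% of the way to its product bond order, and S3-C6 has covered 17% of the way to its product bond order. The two forming bonds have made 19% of their change in bond order on average. On the position of the saddle point along the path, the blind forecast that the transition state would be central does not hold: the transition state is early.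

Among the frontier orbitals of the separate partners, the gap from the HOMO of partner B to the LUMO of partner A at B3LYP-D3(BJ)/def2-SVP, 5.2 eV, is smaller than the gap from the HOMO of partner A to the LUMO of partner B at B3LYP-D3(BJ)/def2-SVP, 7.1 eV. The energies remain. What follows is electronic energy at ωB97M-V/def2-TZVP on geometries from B3LYP-D3(BJ)/def2-SVP in the gas phase wherever nothing else is named, with each barrier counted from the complex of the two partners. Across the whole step the calculation gives a reaction energy of -81.4 kcal/mol in electronic energy between the minima at the two ends of the path at ωB97M-V/def2-TZVP//B3LYP-D3(BJ)/def2-SVP in the gas phase. The climb to the saddle point is the last question. With the saddle point and the minima on both sides kept as optimised at B3LYP-D3(BJ)/def2-SVP, the barrier in electronic energy above the complex of the two partners in the gas phase comes to 13.8 kcal/mol at B3LYP-D3(BJ)/def2-SVP, 13.2 kcal/mol at B3LYP-D3(BJ)/6-31G(d), 17.5 kcal/mol at M06-2X/def2-TZVP, 18.2 kcal/mol at ωB97X-D/def2-TZVP and 16.6 kcal/mol at ωB97M-V/def2-TZVP. The blind forecast of 12.0 kcal/mol for the barrier in electronic energy above the complex of the two partners at ωB97M-V/def2-TZVP//B3LYP-D3(BJ)/def2-SVP in the gas phase was 4.6 kcal/mol too low.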